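`[Rh+2:6]<-1<-2<-3<-4(<-[n:4]5c(ccc6c5CC(CC6=O)(C)C)-c5[cH:3]ccs5)([O:2]C(=[O:1])C(C)(C)C)<-[c]5(C)[c]1([c]4(C)[c-]2([c]35C)C)C`

Start with the organic partner: a pyridine held on rhodium Rh6 through its nitrogen N4, with a thienyl ring on the carbon beside N4 and, fused on the other side, a ring carrying a ketone and two methyl groups on one carbon. Here is the step, in which this rhodium complex turns into its metallacycle: `[Rh+2:6]<-1<-2<-3<-4(<-[n:4]5c(ccc6c5CC(CC6=O)(C)C)-c5[cH:3]ccs5)([O:2]C(=[O:1])C(C)(C)C)<-[c]5(C)[c]1([c]4(C)[c-]2([c]35C)C)C>>[Rh+2:6]<-1<-2<-3<-4<-5(<-[c]6([c-]4([c]1(C)[c]3(C)[c]26C)C)C)([c:3]1c(-c2ccc3c(CC(CC3=O)(C)C)[n:4]52)scc1)<-[O:2]=C(C(C)(C)C)[OH:1]`. An arrow marks a ligand atom that lends electrons to the metal, and neighbouring carbons with arrows are held side-on as one unit. What sits on the metal? In the starting complex Rh6 carries pentamethylcyclopentadienyl and pivalate. It is not drawn, but at the start C3 is in contact with Rh6. What happens here is a carbon-hydrogen cleavage at rhodium in which a bound carboxylate takes the hydrogen. In the drawing Rh6-C3 and H3-O1 form while C3-H3 breaks. The energies and geometries were computed with a neural network potential, OrbMol v2. The system is a singly charged cation, computed without a counterion. The start is the form with one arm of the carboxylate free, and the cost of getting there from the chelate is left out.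

A forecaster saw the kind of step, the drawing and a short note on the start, and no number. The forecaster reasoned that the pentamethylcyclopentadienyl ring enriched the metal while the single positive charge kept Rh6 electrophilic, and that N4 anchored the substrate, leaning the thienyl ring toward the metal and paying much of the cost of bringing the two together. O2 held the pivalate on the metal, the free carbonyl oxygen O1 lay well placed to reach H3, and the alkyl-rich carboxylate seemed a fairly strong base, while the tert-butyl group was judged to have little direct effect. The transition state was pictured as a ring of Rh6, O2, the carboxyl carbon, O1, H3 and C3, with metal-carbon bonding developing alongside proton transfer. With C3 a beta position on thiophene and less acidic than the alpha position, the forecaster looked for a moderately late proton transfer, with some added strain from closing the metallacycle. In the product, a strong metal-aryl bond and a saturated metal were set against the lost metal-carboxylate and carbon-hydrogen bonds, and with neutral pivalic acid still held through O2 the balance was taken as mildly downhill. At the transition state, Rh6-C3 was thought nearly formed and C3-H3 clearly stretched.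

Now the calculation, geometry first. How far does the carbon travel toward the metal? Rh6-C3 goes from 2.60 Å through 2.21 Å at the saddle point to 2.04 Å. The forecast of 2.21 Å for Rh6-C3 at the transition state met the computed value. And the hydrogen on its way out? In the reactant form C3-H3 is 1.08 Å, at the transition state 1.33 Å. The forecast of 1.34 Å for C3-H3 at the transition state ended up 0.01 Å too long. Where does it land? H3-O1 runs from 1.31 Å in the transition structure to 0.98 Å in the product form. The angle C3-H3-O1 measures 168° at the saddle point. Watch the other bonds on the metal as well. Rh6-N4 passes from 2.15 Å in the reactant form to 2.15 Å in the transition structure and to 2.14 Å in the product form. Rh6-O2 is 2.06 Å in the reactant form, 2.10 Å at the transition state and 2.17 Å in the product form. The angle N4-Rh6-C3 is 78° at the transition state and 79° in the product form, and the angle O2-Rh6-C3 measures 99° at the transition state.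

Then come the energies. OrbMol v2 imitates ωB97M-V/def2-TZVPD; a small network taught at that level on like steps corrected the electronic energies. The electronic energies contain no zero-point energy, and a hydrogen moves in this step. Barriers start from the starting minimum, as gas-phase electronic energy. You climb to a saddle point 10.3 kcal/mol above the start. A single initial conformer underlies the barrier. The guess for the barrier, 12.0 kcal/mol, turned out 1.7 kcal/mol too high. The step ends 4.8 kcal/mol below its start, which leaves 15.1 kcal/mol for the reverse step. The guess for the end minus the start, -1.5 kcal/mol, came out 3.3 kcal/mol too high.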